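Groups at the reacting atoms, read off the drawing `FC(F)(F)[c:9]1nc[cH:7][n:6][n:5]1.CC(=O)C(C)(C)[C:8]#[CH:1]>>CC(=O)C(C)(C)[c:8]1[cH:7]cn[c:9](C(F)(F)F)[cH:1]1.[N:6]#[N:5]`: in the triazine, C9 carries the trifluoromethyl group and stands between N5 and the unlabelled ring nitrogen, and C7 carries a hydrogen and stands between N6 and an unlabelled ring carbon. In the terminal alkyne, C1 carries a hydrogen, and C8 carries a quaternary carbon with two methyl groups and an acetyl group on it.

The step drawn here, read from left to right, is a Diels-Alder reaction of a triazine or pyridazine with an alkyne in which dinitrogen leaves in the same kinetic step. From the saddle point the path followed at this level leads down to the aromatic ring and dinitrogen; at the bicyclic adduct's geometry, far below the saddle point, it crosses a nearly flat shelf, falling only a little, without stopping at a minimum: on this path cycloaddition and loss of dinitrogen are one step.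

Note to self on the atoms: the reacting ends of the triazine are C9 and C7, opposite each other across its six-membered ring, and those of the alkyne are C1 and C8. Two bonds form, C9-C1 and C7-C8, and two break, C9-N5 and N6-C7. N5 and N6 leave the ring as dinitrogen, the second product. New in the other product is a pyridine ring, whose one nitrogen is the unlabelled triazine nitrogen. C1-C8, a triple bond in the alkyne, is a ring bond there, with C9 on the C1 side and C7 on the C8 side. C9 now bears the trifluoromethyl group and stands next to the ring nitrogen; C1 bears a hydrogen; C8 bears the quaternary carbon and stands across the ring from that nitrogen; C7 bears a hydrogen.

The two barriers told here count from the separated molecules; in this class two molecules meet at the saddle point; all at B3LYP-D3(BJ)/def2-SVP in the gas phase, the geometries and harmonic frequencies too. Vibrations keep half a quantum each even at absolute zero: the zero-point energy; its change on the way to the saddle point goes into the barrier. In electronic energy the barrier is 13.4 kcal/mol, with zero-point energy 14.3 kcal/mol: this step's correction comes to +0.9 kcal/mol. 296 steps counted for the class: a median correction of +0.8 kcal/mol, four in five between +0.5 kcal/mol and +1.1 kcal/mol; this step's correction lies inside that range. A margin of 0.3 kcal/mol around the electronic barrier plus 0.8 kcal/mol took in at least four in five of these steps: keep it for a further step. This step's own sum, 14.2 kcal/mol, misses the computed 14.3 kcal/mol by 0.1 kcal/mol: inside the margin.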